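What are the molecules on the two sides of `[CH2:6]=[O+:1][O-:2].c1cc([CH:9]=[CH2:4])co1>>c1cc([C@@H:9]2[O:2][O:1][CH2:6][CH2:4]2)co1`, and which bonds between labelled atoms are new and which are gone? C6 carries two hydrogens and is doubly bonded to O1, which holds the formal positive charge; O2, joined to O1, holds the formal negative charge and bears no other group. At the alkene, C4 is a methylene end with two hydrogens, while C9 carries one hydrogen and the furan ring, attached at its beta position. The step drawn here, read from left to right, is a 1,3-dipolar cycloaddition of a carbonyl oxide to an alkene. The left side holds two separate molecules, formaldehyde oxide and a furan with a vinyl group. The right side holds one molecule, a saturated five-membered ring of two oxygens and three carbons, with no formal charges. Its ring atoms run C9, O2, O1, C6, C4. Two bonds are new: C6-C4 forms between the carbon of the carbonyl oxide and the methylene end of the alkene, and O2-C9 forms between the terminal oxygen and the alkene carbon that bears the furan ring. No atom pair comes apart: C6-O1 drops to a single bond, and C4-C9 drops to a single bond. On the product side, C9 bears hydrogen, the furan ring, O2 and C4, and is drawn as a stereocentre with one defined configuration. All energies are electronic energies in the gas phase; each reaction energy is taken between the separate, relaxed molecules of the two sides; one set of geometries, optimised at B3LYP-D3(BJ)/def2-SVP, serves both levels. This step's reaction energy reads -64.9 kcal/mol at B3LYP-D3(BJ)/def2-SVP and -58.2 kcal/mol at B3LYP-D3(BJ)/def2-TZVP; the shift is +6.7 kcal/mol. Within the class, over 241 counted steps, the same change of level shifts the reaction energy by +7.1 kcal/mol in the median, by +6.5 kcal/mol to +8.1 kcal/mol in eight of ten; this step is among those counted and lies inside that span. As to a further step of the class, add 7.1 kcal/mol to its reaction energy at B3LYP-D3(BJ)/def2-SVP to estimate the one at B3LYP-D3(BJ)/def2-TZVP, with a margin of 1.0 kcal/mol, that span's farthest reach from its median; it is the shift's spread that the margin measures: how near either level comes to the true value is another matter. This step by the rule: -64.9 kcal/mol plus 7.1 kcal/mol comes to -57.8 kcal/mol, where B3LYP-D3(BJ)/def2-TZVP gives -58.2 kcal/mol; 0.4 kcal/mol apart, inside the margin. B3LYP-D3(BJ)/def2-TZVP puts this step's reaction energy too high: on the same geometries ωB97M-V/def2-TZVP gives -69.3 kcal/mol.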